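Which bonds have to be made and broken in `CC/[N:6]=[C:5](\CC(=O)OC)[N:3](C)[C:7](C)=O>>CC[N:6](/[C:5](CC(=O)OC)=[N:3]/C)[C:7](C)=O`? The step drawn here, read from left to right, is a 1,3-shift of an acyl group between the two nitrogens of an amidine.

C7-N6 forms and C7-N3 breaks. Those are the two bonds made and broken, and they share one atom, C7, the carbonyl carbon of the acetyl group. Two further bonds change in order as drawn: N3-C5 rises to a double bond and C5-N6 drops to a single bond.

What does the reactant hold at these atoms? It is an open-chain amidine, and C5 is the carbon between its two nitrogens. N6 is joined to C5 by the double bond and carries an ethyl group. N3 is joined to C5 by a single bond and carries a methyl group and the acetyl group. C7 bears a methyl group and the carbonyl oxygen. C5 carries, beside its two nitrogens, a methylene group, and that methylene group leads on to a methyl ester.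

Which parts stay as they are? The ethyl group stays on N6, the methyl group stays on N3, and the methylene group with its ester stays on C5. The ester group holds a second carbonyl, and none of its bonds stands among those that change.

What is new in the product? N6 now bears the acetyl group, so it carries three carbon atoms: those of the ethyl group, C7 and C5. N3 is left with its methyl group and C5. The molecule is an isomer of the reactant, an open-chain amidine again, with no ring in either structure.

Geometries from B3LYP-D3(BJ)/def2-SVP; on them electronic energies in the gas phase, barriers from the reactant at its lowest located minimum. -2.0 kcal/mol: by so much this step's barrier moves from M06-2X/def2-TZVP, 36.1 kcal/mol, to ωB97M-V/def2-TZVP, 34.1 kcal/mol. Among the 49 steps of its class computed alike the median move is -1.7 kcal/mol; between -2.0 kcal/mol and -1.3 kcal/mol lie eight of ten: this step lies at the lower edge of that span. A next step of this class computed alike: its barrier at M06-2X/def2-TZVP plus the class's median, give or take 0.4 kcal/mol, is what to expect at ωB97M-V/def2-TZVP: it held in eight of ten or more of these steps. For this step too the sum came within the allowance: 34.4 kcal/mol, 0.3 kcal/mol from its barrier at ωB97M-V/def2-TZVP; taken as it is, the barrier at M06-2X/def2-TZVP misses that at ωB97M-V/def2-TZVP by 2.0 kcal/mol; this step is one of the 49 steps counted.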